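Start with what the drawings allow. In the vinyl member, `C=C/[CH:3]=[N+:8](/C)[CH2-:7].COC(=O)C[C:4]#[CH:5]>>C=C[C@@H:3]1[N:8](C)[CH2:7][CH:5]=[C:4]1CC(=O)OC`, C3 carries a vinyl group, N8 a methyl group, and C7 is a methylene end; across the triple bond C4-C5, C4 carries the chain with the ester group and C5 a hydrogen. The methyl member, `C/[N+:8]([CH2-:7])=[CH:3]/C.COC(=O)C[C:4]#[CH:5]>>COC(=O)C[C:4]1=[CH:5][CH2:7][N:8](C)[C@@H:3]1C`, has a methyl group on C3 and differs in that one group alone. Two bonds form, C3-C4 and C7-C5, and a ring of five atoms closes. The varied group sits directly on an atom that gains a bond, while C7 stands two bonds away from C3, through N8.

What has to be known? What does the swap do to the barrier? Does C3-C4, at the changed atom, look any different at the transition state? Does C7, at the other new bond, register the swap at all?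

One convention covers all the energies: the level is ωB97M-V/def2-TZVP//B3LYP-D3(BJ)/def2-SVP in the gas phase, the energies are given in electronic energy and a barrier is counted from the separated molecules, unless something else is named. The calculation has it that going from the methyl member to the vinyl member lowers the barrier in electronic energy above the separated molecules at ωB97M-V/def2-TZVP//B3LYP-D3(BJ)/def2-SVP in the gas phase by 1.5 kcal/mol, from -0.7 kcal/mol to -2.2 kcal/mol.

A barrier alone tells nothing of how the bonds stand, and the two transition states need a look. By bond order is meant the Wiberg bond order in the IAO basis, by charge the IAO charge, at B3LYP-D3(BJ)/def2-SVP. How far along is each on the whole? The transition state is early in both members.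

The changed atom is C3, and the bond to ask about next is C3-C4. Has it moved between the members, and have the charges on C3, C4 and C5? The two members are about the same in the share of its change in bond order that C3-C4 has made, the charge on C3, the charge on C4 and the charge on C5, all at the transition state.

That leaves C7-C5, the new bond away from the changed atom. How far has it come? C7-C5 stands at 22% of its change in bond order at the transition state of the methyl member, while C7-C5 stands at 27% of its change in bond order at the transition state of the vinyl member. Within the methyl member, how do the two new bonds stand to each other? At the transition state of the methyl member, C7-C5 and C3-C4 are about equally far along.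

Where does each step end? In the calculation, the reaction energy in electronic energy between the separate, relaxed molecules of the two sides at ωB97M-V/def2-TZVP//B3LYP-D3(BJ)/def2-SVP in the gas phase for the methyl member, -87.5 kcal/mol, is lower than that for the vinyl member, -85.3 kcal/mol. How much hangs on the level of theory? The level of the geometries supplies a second pair of barriers: the barrier in electronic energy above the separated molecules at B3LYP-D3(BJ)/def2-SVP in the gas phase for the methyl member, -4.0 kcal/mol, is higher than that for the vinyl member, -6.0 kcal/mol.

One atom is still open: C7, at the end of C7-C5. What charge does it bear? The charge on C7 at the transition state of the methyl member, -0.30 e, is more negative than that at the transition state of the vinyl member, -0.25 e. Does the charge on C7 go along with the barrier in this pair? In this pair the lower barrier in electronic energy above the separated molecules at ωB97M-V/def2-TZVP//B3LYP-D3(BJ)/def2-SVP in the gas phase goes with the less negative charge on C7 at the transition state.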